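How does this ring come apart, bond by bond, and what does that cost?

Let us take it slowly, starting from the drawing: `O=[c:8]1[o:2][n:3][c:6](-[c:4]2ccc(-c3ccncc3)o2)[o:9]1>>O=[C:8]=[O:2].c1cc(-c2cc[c:4]([N:3]=[C:6]=[O:9])o2)ccn1`. The reactant holds a five-membered ring. In that ring, C8 carries a carbonyl oxygen and sits between O2 and O9. O2 is bonded to N3, and N3 is bonded to C6, which is bonded to O9. Outside the ring, C6 carries a furan ring through its carbon C4. That furan bears a pyridine ring on its other carbon next to the furan oxygen. As drawn, from left to right, this step is a loss of carbon dioxide from a dioxazolone to an isocyanate (the Lossen type).

Now read the two sides against each other. C4-N3 forms, while C4-C6, N3-O2 and C8-O9 break.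

Before any number, consider what the structures alone suggested. The forecaster reasoned that breaking N3-O2 would be the main cost of the step. It expected C8-O9 to loosen before C4-N3 could form. It reasoned that the furyl carbon C4 would swing from C6 onto N3 once the nitrogen grew electron-poor. That migration should come as a distinct second phase behind the single transition state, giving a path in two stages. The forecaster judged that N3-O2 cleavage would dominate the transition state and that this transition state would be central. The forecaster assumed that such rings would decompose on moderate heating and would need a barrier to match.

From here on we follow the calculation, in which energies are given in electronic energy at B3LYP-D3(BJ)/def2-SVP in the gas phase and a barrier is counted from the minimum at the reactant end of the path, unless something else is named. The bond orders are of Wiberg's kind, in the IAO basis.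

Where does the transition state lie? The transition state comes at 32% of the stretch of the path in which the bonds change. The atoms to watch are N3, O2, C8 and O9, along with C4: 32% into the stretch of the path in which the bonds change, the electronic energy at B3LYP-D3(BJ)/def2-SVP in the gas phase stands at 39.5 kcal/mol above the minimum at the reactant end of the path; C4-N3 is 2.09 Å long (bond order 0.20), C4-C6 is 1.49 Å long (0.89), N3-O2 is 1.93 Å long (0.36), C8-O9 is 2.01 Å long (0.26). By these bond orders, the blind forecast that N3-O2 cleavage would dominate the transition state does not hold: C8-O9 is further broken there. As for the place of this saddle point on the way between the two ends, the blind forecast that the transition state would be central holds: early or late is judged here by the bond orders: on average the four forming and breaking bonds have come 43% of their way at the transition state (early under 40%, late over 60%), which makes it central; the place on the way, in per cent of the stretch, is a second measure.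

How high is the climb to it? With the geometry kept, the second method puts it at a barrier of 43.0 kcal/mol above the minimum at the reactant end of the path, in electronic energy at ωB97M-V/def2-TZVP//B3LYP-D3(BJ)/def2-SVP in the gas phase. The path's own figure is a barrier of 39.5 kcal/mol above the minimum at the reactant end of the path, in electronic energy at B3LYP-D3(BJ)/def2-SVP in the gas phase. The blind forecast of 30.0 kcal/mol for the barrier in electronic energy above the minimum at the reactant end of the path at B3LYP-D3(BJ)/def2-SVP in the gas phase was 9.5 kcal/mol too low.

Do the bonds change together or one after the other? The blind forecast that C8-O9 would change before C4-N3 along the path holds: along the path C8-O9 changes before C4-N3. Take the two bonds of the ring oxygens and nitrogen in turn: C8-O9 is half changed at 20% of the stretch of the path in which the bonds change, and N3-O2 is half changed at 26% of that stretch. For the two bonds at C4, C4-N3 is half changed at 55% of that stretch, and C4-C6 is half changed at 67% of that stretch.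

How many stages does the path have? The blind forecast that the path would run in two stages does not hold: the path runs in one stage.

Look next at C4-N3 and C4-C6 once more: 98% into the stretch of the path in which the bonds change, the electronic energy at B3LYP-D3(BJ)/def2-SVP in the gas phase stands at 18.4 kcal/mol below the minimum at the reactant end of the path; C4-N3 is 1.41 Å long (bond order 0.97), C4-C6 is 2.00 Å long (0.10), N3-O2 is 2.71 Å long (0.00), C8-O9 is 2.56 Å long (0.01). The path goes on beyond the point at 98% of that stretch: the energy there is still 30.3 kcal/mol above the minimum at the product end of the path. The calculation gives a reaction energy that comes to -48.7 kcal/mol between the minima at the two ends of the path, in electronic energy at B3LYP-D3(BJ)/def2-SVP in the gas phase.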